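`CC(C)(C)[C@@H:1]1[CH:4]=[C:2](C)[O:7]1`

We start with the bonds O7-C1, O7-C2, C4-C1 and C2-C4, and here they are in the step on the board: `CC(C)(C)[C@@H:1]1[CH:4]=[C:2](C)[O:7]1>>CC(C)(C)/[CH:1]=[CH:4]/[C:2](C)=[O:7]`. O7-C1 breaks. O7-C2 rises to a double bond, C4-C1 rises to a double bond, and C2-C4 drops to a single bond. We count one bond that breaks and none that forms as drawn. The tert-butyl group stands on C1 and the methyl group on C2, and both stay there. The reactant carries a ring of four atoms, one of them oxygen, and the product carries no ring at all: it is an open chain with a ketone carbonyl group and a carbon-carbon double bond drawn trans.

As drawn, from left to right, this step is a four-electron ring opening of a 2H-oxete.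

What we want on the board now is a height for this saddle point. How high is it? When somebody asks us for the barrier, which of its numbers do we quote? Does the number move as we go from one kind of energy to the next, and in which direction? Does the choice of standard state touch it?

We fix the convention before writing anything down: the level is ωB97M-V/def2-TZVP//B3LYP-D3(BJ)/def2-SVP in the gas phase and the energies are given in electronic energy, unless something else is named; a barrier is counted from the reactant at its lowest located minimum. The calculation gives this step a 26.9 kcal/mol barrier in electronic energy above the reactant at its lowest located minimum at ωB97M-V/def2-TZVP//B3LYP-D3(BJ)/def2-SVP in the gas phase. Now we go through the kinds of energy one at a time, each on its own line of the board. The first line carries a 25.1 kcal/mol barrier in electronic energy with zero-point energy above the reactant at its lowest located minimum at ωB97M-V/def2-TZVP//B3LYP-D3(BJ)/def2-SVP in the gas phase. The second line has a 25.3 kcal/mol barrier in enthalpy above the reactant at its lowest located minimum at ωB97M-V/def2-TZVP//B3LYP-D3(BJ)/def2-SVP in the gas phase. On the third line we write a 24.1 kcal/mol barrier in free energy (harmonic, 1 atm) above the reactant at its lowest located minimum at ωB97M-V/def2-TZVP//B3LYP-D3(BJ)/def2-SVP in the gas phase. Swapping the treatment of the low modes gives us a 24.6 kcal/mol barrier in free energy (low modes after Grimme, 1 atm) above the reactant at its lowest located minimum at ωB97M-V/def2-TZVP//B3LYP-D3(BJ)/def2-SVP in the gas phase.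

The standard state of a free energy for a dissolved species is the reference concentration at which that species is counted, in place of a reference pressure. Switching the reference to a concentration, we write a 24.1 kcal/mol barrier in free energy (harmonic, 1 M) above the reactant at its lowest located minimum at ωB97M-V/def2-TZVP//B3LYP-D3(BJ)/def2-SVP in the gas phase. Its partner on the board, with the other treatment of the low modes, is a 24.6 kcal/mol barrier in free energy (low modes after Grimme, 1 M) above the reactant at its lowest located minimum at ωB97M-V/def2-TZVP//B3LYP-D3(BJ)/def2-SVP in the gas phase.

What remains is the other end of the path, where the open chain stands. The step has a reaction energy in electronic energy between the minima at the two ends of the path at B3LYP-D3(BJ)/def2-SVP in the gas phase that comes to -25.9 kcal/mol. It also has a reaction energy in electronic energy between the minima at the two ends of the path at ωB97M-V/def2-TZVP//B3LYP-D3(BJ)/def2-SVP in the gas phase that comes to -22.7 kcal/mol.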